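`CC[N+:4](=[CH2:8])[C-:7](C#N)[C:3](C1CCCC1)=[O:5]>>CC[N:4]1[CH2:8][O:5][C:3](C2CCCC2)=[C:7]1C#N`

`CC[N+:4](=[CH2:8])[C-:7](C#N)[C:3](C(C)(C)C)=[O:5]>>CC[N:4]1[CH2:8][O:5][C:3](C(C)(C)C)=[C:7]1C#N`

Taken from left to right as drawn, each of the two reactions is a ring closure of an acyl azomethine ylide to a 4-oxazoline.

One group separates the two reactions: the cyclopentyl member carries a cyclopentyl group where the tert-butyl member carries a tert-butyl group. On the left-hand side of each reaction stands one molecule with two formal charges, a plus on N4 and a minus on C7. N4 is double-bonded to the methylene carbon C8, and C7 is joined to the carbonyl carbon C3, which is double-bonded to O5. On the right-hand side stands one neutral molecule. Its new ring is five-membered and is made up of one nitrogen, one oxygen and three carbons. In both reactions the right-hand side has one bond that the left-hand side lacks: C8-O5 forms, and this new bond closes the ring. No link between two atoms is gone outright. N4-C8 drops to a single bond, C3-O5 drops to a single bond, and C7-C3 rises to a double bond. The changed group sits on C3 on both sides, directly on an atom whose bonds change, with O5 and C7 each one bond from C3. N4 and C8 lie further off.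

A difference of 1.0 kcal/mol or less is too close to call; above that, the lower reaction energy is the more negative or less positive one; for both members the reaction energy is taken between the reactant and the product, each at its lowest located minimum, right-hand side less left-hand side; gas phase and electronic energy are common to the four reaction energies; the structures of reactants and products were optimised once, at B3LYP-D3(BJ)/def2-SVP, and both levels use them.

For the reaction energy at B3LYP-D3(BJ)/def2-SVP the calculation returns -2.5 kcal/mol for the cyclopentyl member and -4.6 kcal/mol for the tert-butyl member, so that the tert-butyl member lies 2.1 kcal/mol lower.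

At B3LYP-D3(BJ)/def2-TZVP, -2.1 kcal/mol is computed as the reaction energy of the cyclopentyl member, -4.1 kcal/mol as that of the tert-butyl member: the tert-butyl member is lower in reaction energy by 2.0 kcal/mol.

The difference, the tert-butyl member's reaction energy less the cyclopentyl member's, is what a formal exchange would cost or give: the tert-butyl member's reaction forwards together with the cyclopentyl member's backwards.

The step from B3LYP-D3(BJ)/def2-SVP to B3LYP-D3(BJ)/def2-TZVP changes the reaction energy of the cyclopentyl member by +0.4 kcal/mol and that of the tert-butyl member by +0.5 kcal/mol; that takes the difference from -2.1 kcal/mol to -2.0 kcal/mol: a change of 0.1 kcal/mol.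

From 33 reactions of this class 30 pairs were formed and counted: signs aside, the median is 0.3 kcal/mol for a reaction energy's shift and 0.2 kcal/mol for a difference's change, and 0.5 kcal/mol bounds the change in eight pairs out of ten; for the 23 pairs that can be ranked at B3LYP-D3(BJ)/def2-SVP, the ranking at B3LYP-D3(BJ)/def2-TZVP is the same in 22, reversed in none and too close to call in 1; this pair was itself counted for the class.

Given a further pair from this class, the difference at B3LYP-D3(BJ)/def2-TZVP can be put equal to the one at B3LYP-D3(BJ)/def2-SVP, a rule that is off by 0.5 kcal/mol or less eight times out of ten; the lower member stays the lower in 22 of 23 pairs that can be ranked; one reaction energy alone shifts by 0.3 kcal/mol in the median, more than the 0.2 kcal/mol of a difference but short of double; the accuracy of either level is not what these counts test.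

This pair's own difference changes by 0.1 kcal/mol between the two settings, within the rule's 0.5 kcal/mol; and the tert-butyl member keeps the lower reaction energy from B3LYP-D3(BJ)/def2-SVP to B3LYP-D3(BJ)/def2-TZVP.

How often such an estimate holds was counted on some computed cases of the class; for further cases it may hold less often.

The reaction energies are better taken from ωB97M-V/def2-TZVP, which on the same geometries gives -8.9 kcal/mol for the cyclopentyl member and -11.2 kcal/mol for the tert-butyl member.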